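How far along its path does the saddle point lie when this amine borane hands two hydrogens to this ketone?

Let us begin with the bonds, and read them off the reaction as drawn: `[BH3-:9][NH3+:8].FC(F)(F)[C:4](c1ccc(Br)cc1)=[O:5]>>[BH2:9][NH2:8].FC(F)(F)[C@H:4](c1ccc(Br)cc1)[OH:5]`. H8-O5 and H9-C4 form; H8-N8 and B9-H9 break.

The step drawn here, read from left to right, is a transfer of two hydrogens from an amine borane to a carbonyl group.

Take the two partners in turn. The amine borane is `[BH3-:9][NH3+:8]`. B9 and N8 are bonded to each other, and each of these two atoms carries three hydrogens and nothing else. The molecule is drawn with a formal negative charge on B9 and a formal positive charge on N8. One hydrogen on N8 is here called H8, and one hydrogen on B9 is called H9. Those are the two that travel, and the other four hydrogens stay where they are.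

The ketone is `FC(F)(F)[C:4](c1ccc(Br)cc1)=[O:5]`. C4 is the carbonyl carbon, double-bonded to O5. Two groups sit on C4: a trifluoromethyl group, whose carbon carries three fluorines, and a benzene ring with a bromine para to the ring carbon bonded to C4. Neither C4 nor O5 carries a hydrogen in this molecule.

Now follow the atoms across. H9 leaves B9 and ends up on C4, and H8 leaves N8 and ends up on O5. C4-O5 drops to a single bond. The product on that side is `FC(F)(F)[C@H:4](c1ccc(Br)cc1)[OH:5]`, an alcohol. C4 there bears four different groups, namely the former H9, the oxygen O5, the trifluoromethyl group and the bromophenyl ring, and it is drawn with one defined configuration. O5 carries the former H8. On the other side stands `[BH2:9][NH2:8]`, with B9 and N8 still bonded to each other, two hydrogens on each, and no formal charges drawn. The boron-nitrogen partner thus gives up one hydrogen from each of its two central atoms, and the ketone takes one onto each of the two atoms of its carbonyl group: boron's hydrogen goes to carbon, nitrogen's hydrogen to oxygen. All four bonds named at the start change in the same step.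

Energies are electronic, at B3LYP-D3(BJ)/def2-SVP in the gas phase, counted from the complex of the two partners; how far a bond has come means the share made of its change in Wiberg bond order between the path's two ends. The barrier comes to 7.6 kcal/mol, the reaction energy to -20.5 kcal/mol. The saddle point has H8-O5 at 1.44 Å (bond order 0.24), H9-C4 at 1.42 Å (bond order 0.38), H8-N8 at 1.11 Å (bond order 0.65) and B9-H9 at 1.36 Å (bond order 0.53). 34%: so far, on the mean, the four forming and breaking bonds have come at the saddle point; over 97 steps of the class, computed alike, the median is 38%, and the middle eight tenths run from 35% to 41%: this step lies at the lower edge of that span, within a point of its end. Halved at the median of their reaction energies, -15.3 kcal/mol, these steps show a median of 38% at the saddle points of the more downhill half and of 39% in the other half: within a point of each other: in this class the two halves do not part; this step is of the more downhill half. Three classes, computed alike and ordered by their median reaction energies, each with that median and, behind it, the median of how far the bonds have come at its saddle points: a 1,3-dipolar cycloaddition of a nitrile ylide to an alkene, 166 steps: -61.9 kcal/mol, 23%; this step's class, 97 steps: -15.3 kcal/mol, 38%; a cheletropic loss of sulfur dioxide from a 3-sulfolene to a diene, 408 steps: +1.1 kcal/mol, 54%. On a next step of this step's class allow for 3 points to either side of the class's median: eight of ten or more of its steps lie within that. At the more reliable ωB97M-V/def2-TZVP the median reaction energy for the 1,3-dipolar cycloaddition of a nitrile ylide to an alkene would be about -70 kcal/mol in place of -61.9 kcal/mol. At ωB97M-V/def2-TZVP the median reaction energy for the cheletropic loss of sulfur dioxide from a 3-sulfolene to a diene would be about +14 kcal/mol in place of +1.1 kcal/mol.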